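Start with the drawing: `Clc1cccc([N:2]=[N+:4]=[N-:3])c1.C[C:1]#[C:8]C(F)F>>C[c:1]1[n:3][n:4][n:2](-c2cccc(Cl)c2)[c:8]1C(F)F`. What sits on the reacting atoms? N2 of the azide carries the chlorophenyl ring, N3 is the open end of the azide, and N4 stands between the two. C1 of the alkyne carries a methyl group and C8 carries a difluoromethyl group. The drawing pairs N2 with C8 and N3 with C1, so two bonds form, N2-C8 and N3-C1. The product is a five-membered ring of C1, N3, N4, N2 and C8, with the methyl group still on C1 and the difluoromethyl group still on C8.

As drawn, from left to right, this step is a 1,3-dipolar cycloaddition of an azide to an alkyne.

What has to be known before any number can be weighed? Where the geometry comes from, to begin with. The saddle point and the minima on both sides were optimised at B3LYP-D3(BJ)/def2-SVP, and each other level named here is a single point on those geometries. Three questions stay open. How high is the barrier at the geometry's own level? What do the other levels give for this same saddle point? And how far does each of them stand from the geometry's own value?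

Unless something else is named, an energy here is an electronic energy at B3LYP-D3(BJ)/def2-SVP in the gas phase and a barrier is counted from the complex of the two partners. The calculation gives a barrier of 20.4 kcal/mol at B3LYP-D3(BJ)/def2-SVP in the gas phase, in electronic energy, above the complex of the two partners. With the dispersion term left off, the figure is a barrier of 20.1 kcal/mol at B3LYP/def2-SVP//B3LYP-D3(BJ)/def2-SVP in the gas phase, in electronic energy, above the complex of the two partners. What of the other levels on these geometries? Next comes a barrier of 23.0 kcal/mol at M06-2X/6-31G(d)//B3LYP-D3(BJ)/def2-SVP in the gas phase, in electronic energy, above the complex of the two partners. A further check brings a barrier of 24.3 kcal/mol at ωB97X-D/def2-SVP//B3LYP-D3(BJ)/def2-SVP in the gas phase, in electronic energy, above the complex of the two partners. The final barrier to ask for is a barrier of 26.8 kcal/mol at ωB97X-D/def2-TZVP//B3LYP-D3(BJ)/def2-SVP in the gas phase, in electronic energy, above the complex of the two partners.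

A barrier leaves the other end of the path unknown. What separates the two minima? The count opens with a reaction energy of -62.7 kcal/mol at B3LYP-D3(BJ)/def2-SVP in the gas phase, in electronic energy, between the minima at the two ends of the path. Beside it stands a reaction energy of -62.2 kcal/mol at B3LYP/def2-SVP//B3LYP-D3(BJ)/def2-SVP in the gas phase, in electronic energy, between the minima at the two ends of the path. Then there is a reaction energy of -69.4 kcal/mol at M06-2X/6-31G(d)//B3LYP-D3(BJ)/def2-SVP in the gas phase, in electronic energy, between the minima at the two ends of the path. The series goes on with a reaction energy of -70.0 kcal/mol at ωB97X-D/def2-SVP//B3LYP-D3(BJ)/def2-SVP in the gas phase, in electronic energy, between the minima at the two ends of the path. It closes with a reaction energy of -63.3 kcal/mol at ωB97X-D/def2-TZVP//B3LYP-D3(BJ)/def2-SVP in the gas phase, in electronic energy, between the minima at the two ends of the path.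

Now the differences: how far does each level stand from the geometry's own value? To begin with the dispersion term, at B3LYP-D3(BJ)/def2-SVP, in electronic energy, the D3(BJ) dispersion term moves the barrier, counted from the complex of the two partners, by 0.3 kcal/mol: the two values count as about the same. For the next level, set against B3LYP-D3(BJ)/def2-SVP, M06-2X/6-31G(d)//B3LYP-D3(BJ)/def2-SVP raises the barrier, counted from the complex of the two partners, by 2.6 kcal/mol; both barriers are in electronic energy in the gas phase. The level after that needs the same check: set against B3LYP-D3(BJ)/def2-SVP, ωB97X-D/def2-SVP//B3LYP-D3(BJ)/def2-SVP raises the barrier, counted from the complex of the two partners, by 3.9 kcal/mol; both barriers are in electronic energy in the gas phase. And for the final one, set against B3LYP-D3(BJ)/def2-SVP, ωB97X-D/def2-TZVP//B3LYP-D3(BJ)/def2-SVP raises the barrier, counted from the complex of the two partners, by 6.4 kcal/mol; both barriers are in electronic energy in the gas phase.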